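Which bonds change in `C[N:8]([SiH3:7])[C:5](c1c(F)c(F)c(F)c(F)c1F)=[O:3]>>C/[N:8]=[C:5](\c1c(F)c(F)c(F)c(F)c1F)[O:3][SiH3:7]`, how high is the barrier of this step, and what is to be allowed for on a next step of its kind?

Three groups sit on N8 of the reactant: a methyl group, the silyl group with Si7, and the carbonyl carbon C5. C5 bears O3 through a double bond, and its third substituent is a pentafluorophenyl ring. Si7 carries three hydrogens beside its bond to N8. The reactant is a tertiary amide with silicon on its nitrogen. The step drawn here, read from left to right, is a 1,3-shift of a silyl group from nitrogen to oxygen.

The four reacting atoms form a chain in the reactant: Si7 is bonded to N8, N8 to C5, and C5 to O3. The two ends of that chain, Si7 and O3, share no bond there. Reactant and product are isomers, and both are neutral, with no formal charge on any atom. One bond forms and one breaks. Si7-O3 is the new bond, and Si7-N8 breaks. N8-C5 rises to a double bond, and C5-O3 drops to a single bond. In the product, O3 bears the silyl group and is singly bonded to C5, while N8 bears the methyl group and is doubly bonded to C5. The methyl group stays on N8 and the ring stays on C5 throughout, and the ring keeps all five of its fluorine atoms. As drawn, the new double bond has a defined configuration, with the methyl group on N8 and the ring on C5 cis across it.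

Both barriers are electronic energies in the gas phase, counted from the reactant at its lowest located minimum, on geometries from B3LYP-D3(BJ)/def2-SVP. The barrier of this step: 13.8 kcal/mol at M06-2X/def2-TZVP; 12.9 kcal/mol at ωB97M-V/def2-TZVP; the move, -0.9 kcal/mol. Of its class 137 steps are computed alike: for them that move has a median of -1.3 kcal/mol, and eight of ten lie between -1.7 kcal/mol and -0.6 kcal/mol: this step lies inside that span. Add the class's median to a barrier at M06-2X/def2-TZVP: in eight of ten or more of these steps the sum lay within 0.7 kcal/mol of the barrier at ωB97M-V/def2-TZVP; on a next step of the class allow for as much. On this step itself 13.8 kcal/mol with the median added gives 12.5 kcal/mol, 0.4 kcal/mol from the 12.9 kcal/mol at ωB97M-V/def2-TZVP: within that allowance; with nothing added the two barriers lie 0.9 kcal/mol apart; this step is one of the 137 steps counted.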